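Notes to self on the step `N#C[c:7]1[cH:9][cH:1]o[cH:5]1.c1csc([CH:2]=[O:8])c1>>N#C[C:7]1=[CH:9][C@@H:1]2O[C@H:5]1[O:8][C@@H:2]2c1cccs1`. Read the drawing before anything else. In `N#C[c:7]1[cH:9][cH:1]o[cH:5]1` the cyano group sits on C7, and C1 and C5 are the two carbons next to the ring oxygen. In `c1csc([CH:2]=[O:8])c1` the aldehyde carbon C2 carries the thiophene ring and is double-bonded to O8. C1-C2 forms and C5-O8 forms. C9-C7 rises to a double bond, while C1-C9, C7-C5 and C2-O8 each drop to a single bond. At the transition state the reacting atoms make a ring of six atoms, endo. The product is `N#CC1=C[C@@H]2O[C@H]1O[C@@H]2c1cccs1`, with the old ring oxygen as a bridge.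

The forecaster reasoned that the furan would give up the stabilisation of its ring on becoming bicyclic. It reasoned that the carbonyl pi bond spent is stronger than an alkene pi bond, so the new sigma bonds would pay back less. The forecaster thought the thiophene would lose its conjugation with the carbonyl, while the cyano group would keep its conjugation with the surviving alkene. The forecaster judged both partners to be poor in electrons, so it expected a hard climb and a product lying only slightly below the reactants.

Convention for the energies: what follows is electronic energy at ωB97M-V/def2-TZVP on geometries from B3LYP-D3(BJ)/def2-SVP in the gas phase wherever nothing else is named, with each barrier counted from the separated molecules. For the bare climb the calculation gives a barrier in electronic energy above the separated molecules at ωB97M-V/def2-TZVP//B3LYP-D3(BJ)/def2-SVP in the gas phase that comes to 28.7 kcal/mol. On that height, the blind forecast of 31.0 kcal/mol for the barrier in electronic energy above the separated molecules at ωB97M-V/def2-TZVP//B3LYP-D3(BJ)/def2-SVP in the gas phase was 2.3 kcal/mol too high. The blind forecast of -4.0 kcal/mol for the reaction energy in electronic energy between the separate, relaxed molecules of the two sides at ωB97M-V/def2-TZVP//B3LYP-D3(BJ)/def2-SVP in the gas phase was 9.8 kcal/mol too low.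

Now the kinds of energy. Zero-point energy is the vibrational energy a molecule keeps even in its lowest vibrational state. Going from electronic energy to electronic energy with zero-point energy at B3LYP-D3(BJ)/def2-SVP in the gas phase raises the barrier, counted from the separated molecules, by 1.1 kcal/mol. For enthalpy, going from electronic energy to enthalpy at B3LYP-D3(BJ)/def2-SVP in the gas phase moves the barrier, counted from the separated molecules, by 0.6 kcal/mol, which counts as about the same. The free-energy step: going from electronic energy to free energy (harmonic, 1 atm) at B3LYP-D3(BJ)/def2-SVP in the gas phase raises the barrier, counted from the separated molecules, by 14.2 kcal/mol. With the other treatment of low modes, going from electronic energy to free energy (low modes after Grimme, 1 atm) at B3LYP-D3(BJ)/def2-SVP in the gas phase raises the barrier, counted from the separated molecules, by 15.1 kcal/mol. Changing the standard state as well leaves a barrier in free energy (low modes after Grimme, 1 M) above the separated molecules at ωB97M-V/def2-TZVP//B3LYP-D3(BJ)/def2-SVP in the gas phase that comes to 41.9 kcal/mol.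

Last, same geometries and other levels: on the geometries optimised at B3LYP-D3(BJ)/def2-SVP, the saddle point's and those of the minima on both sides, the barrier in electronic energy above the separated molecules in the gas phase comes to 26.8 kcal/mol at B3LYP-D3(BJ)/def2-SVP, 25.4 kcal/mol at M06-2X/6-31G(d), 30.3 kcal/mol at ωB97X-D/6-311+G(d,p), 31.8 kcal/mol at ωB97X-D/def2-TZVP and 28.7 kcal/mol at ωB97M-V/def2-TZVP. Against the geometry's own level, going from B3LYP-D3(BJ)/def2-SVP to M06-2X/6-31G(d)//B3LYP-D3(BJ)/def2-SVP, in electronic energy in the gas phase, lowers the barrier, counted from the separated molecules, by 1.4 kcal/mol. Next, going from B3LYP-D3(BJ)/def2-SVP to ωB97X-D/6-311+G(d,p)//B3LYP-D3(BJ)/def2-SVP, in electronic energy in the gas phase, raises the barrier, counted from the separated molecules, by 3.5 kcal/mol. Finally, going from B3LYP-D3(BJ)/def2-SVP to ωB97X-D/def2-TZVP//B3LYP-D3(BJ)/def2-SVP, in electronic energy in the gas phase, raises the barrier, counted from the separated molecules, by 5.0 kcal/mol.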